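What sits on the reacting atoms, as drawn? The reaction reads `[C@@H]1(Cc2ccc(N(CC)CC)c(OC[CH:4]=[CH2:2])[c:6]2)OC(=O)c2cc(c(OC)cc12)OC>>C1[CH:4][CH2:2][c:6]2c(C[C@@H]3OC(c4c3cc(OC)c(OC)c4)=O)ccc(c2O1)N(CC)CC`. C6 is a ring carbon with no hydrogen, and it carries the unpaired electron. One ring neighbour of C6 bears the methylene group linked to the lactone, and the other bears the ether oxygen of the allyl chain. C4 is the inner alkene carbon, joined to the methylene next to that oxygen, and C2 is the terminal alkene carbon.

This is a six-membered ring closure by an aryl radical onto an allyl group.

C2-C6 forms, and C2-C4 drops to a single bond. The product carries the unpaired electron on C4.

What can be said before any number? From the structures alone, a forecaster would expect a strongly exothermic step. The forecaster reasoned that a weak pi bond would be traded for a strong sigma bond. An early transition state should come with that, with a long forming bond. The forecaster thought that an aryl radical would add with ease to an unsubstituted alkene end. The forecaster judged that the short tether would make the approach awkward. That awkwardness should add to the barrier.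

How long is the forming bond at the transition state? The computed saddle point shows C2-C6 of length 2.32 Å in the transition state, beside a C2-C4 separation of 1.34 Å in the transition structure. The guess of 2.30 Å for C2-C6 proved 0.02 Å too short.

What of the alkene bond on either side of that picture? The reactant has C2-C4 measuring 1.32 Å at the path's reactant end. The product has C2-C4 of length 1.48 Å in the path's last minimum, beside a C2-C6 distance of 1.52 Å in the path's last minimum.

How high is the saddle point, and where does the step finish? Barriers start from the reactant-side minimum, as gas-phase electronic energy. The origin of both energies and geometries is a neural network potential named OrbMol v2. The computation yields a 7.4 kcal/mol barrier. The blind forecast of 7.5 kcal/mol for the barrier ended up 0.1 kcal/mol too high. The step finishes with a -37.6 kcal/mol reaction energy, between the two end minima. The barrier is that of a single starting conformer. The potential stands in for ωB97M-V with def2-TZVPD.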